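The forecaster reasoned from `c1cccc(c1)CN1C(c2ccccc2[C@@]1(c1ccccc1)[N:2](CCC[CH2:7][Br:4])CCC)=O>>[CH2:7]1[N+:2](CCC1)(CCC)[C@]1(c2ccccc2)c2c(cccc2)C(N1Cc1ccccc1)=O.[Br-:4]` that a neutral molecule would turn into an ion pair, so the transition state should carry heavy charge separation. As drawn, the step is a displacement of bromide by an amine of the same chain, which closes a ring. In the reactant N2 carries a propyl group, a ring carbon that also bears a phenyl group, and a chain of four carbons whose terminal carbon C7 holds the bromine. Two bonds change: N2-C7 forms and C7-Br4 breaks. The product holds a new five-membered ring with a cationic nitrogen, beside bromide.

The forecaster pictured N2 attacking C7 from behind the carbon-bromine bond. It reasoned that in the gas phase only the developing electrostatic attraction and contacts of bromide with nearby hydrogens would support that charge. A barrier in the gas phase should pay heavily for the separation. The forecaster judged a five-membered closure favourable. The tether should reach the back of C7 with modest angle distortion. Few rotors should freeze, so the free energy barrier should lie close to the electronic one. The forecaster judged N2 a poor nucleophile. It reasoned that the fully substituted aminal carbon beside N2 would weaken the donor ability of its lone pair. Quaternising N2 next to that carbon should add a further penalty. The aromatic rings and the carbonyl dipole might give the departing bromide some contacts, but these should offset only part of it. The forecaster inferred one figure for the barrier from these effects. The forecaster expected C7-Br4 to be clearly stretched at the saddle point and N2-C7 to be clearly longer than a finished ammonium bond, with the substitution at N2 keeping it from closing further.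

The origin of both energies and geometries is OrbMol v2, which is a neural network potential. Here barriers count from the minimum at the start of the path, in gas-phase free energy (1 atm, 298 K, low modes treated after Grimme). The computation finds a 35.7 kcal/mol barrier. The blind forecast of 25.0 kcal/mol for the barrier came out 10.7 kcal/mol too low. For the overall change the computed profile has a 19.6 kcal/mol reaction energy, between the minima at either end, with the products together as an ion pair. Bond orders are Wiberg's, taken from GFN2-xTB. The two changing bonds appear with N2-C7 with a bond order of 0.36 in the transition structure and C7-Br4 with a bond order of 0.51. The optimised geometries give a C7-Br4 distance of 1.95 Å in the path's first minimum and C7-Br4 at 2.56 Å in the transition structure. The guess of 2.60 Å for C7-Br4 proved 0.04 Å too long. For the bond to nitrogen they give an N2-C7 separation of 1.53 Å at the path's product end and N2-C7 at 2.01 Å at the saddle point. The guess of 2.05 Å for N2-C7 proved 0.04 Å too long. The path began from one starting conformer. The potential imitates ωB97M-V/def2-TZVPD. The uphill reaction energy belongs to the gas phase. A polar solvent stabilises the ammonium and bromide ions, and there such a ring closure runs downhill.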